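The starting molecule, `C[Si:9](C)(C)[C@@H:5]1[CH:8]=[CH:2][CH:6]=[C:4]1C(F)F`, is a five-membered carbon ring with two double bonds. One ring carbon is saturated: C5, which carries the trimethylsilyl group and a hydrogen. The two ring carbons next to it differ. C4 carries the difluoromethyl group, and C8 carries a hydrogen. C4 is double-bonded to C6, C8 is double-bonded to C2, and a single bond joins C2 and C6. Silicon on C5 has these two neighbours to move to, and that is the fork: the group stays on the ring and steps one carbon sideways, in one direction or the other.

Path 1 takes silicon to the carbon with the hydrogen: `C[Si:9](C)(C)[C@@H:5]1[CH:8]=[CH:2][CH:6]=[C:4]1C(F)F>>C[Si:9](C)(C)[C@H:8]1[CH:5]=[C:4](C(F)F)[CH:6]=[CH:2]1`. Here Si9-C8 forms and Si9-C5 breaks. C5-C4 and C2-C6 rise to double bonds, while C8-C2 and C6-C4 drop to single bonds. The difluoromethyl group ends up on a double-bonded ring carbon, and C8 is the new saturated carbon. Path 2 takes silicon to the carbon with the difluoromethyl group: `C[Si:9](C)(C)[C@H:5]1[CH:8]=[CH:2][CH:6]=[C:4]1C(F)F>>C[Si:9](C)(C)[C@@:4]1(C(F)F)[CH:5]=[CH:8][CH:2]=[CH:6]1`. Here Si9-C4 forms and Si9-C5 breaks. C5-C8 and C6-C2 rise to double bonds, while C4-C6 and C2-C8 drop to single bonds. C4 then carries both groups and no hydrogen. The starting molecules drawn for the two paths are mirror images, but either enantiomer can take either path.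

From the structures alone, the forecaster pictured silicon bridging the leaving and the receiving carbon on both paths. It reasoned that the approach to C8 would be unimpeded. The forecaster thought that at C4 the trimethylsilyl group would press against the difluoromethyl group. It expected the quaternary carbon in the product of path 2 to burden the late part of that path. The forecaster judged that this would outweigh any help from the difluoromethyl group. The forecaster argued that the product of path 1 would pull its transition state down. The forecaster expected that path 1 would have the lower barrier, and it guessed a definite size for the gap between the two paths.

Unless something else is named, an energy here is an electronic energy at ωB97M-V/def2-TZVP on geometries from B3LYP-D3(BJ)/def2-SVP in the gas phase, and a barrier is counted from the reactant at its lowest located minimum. The blind forecast that path 1 would have the lower barrier holds: the barrier in electronic energy above the reactant at its lowest located minimum at ωB97M-V/def2-TZVP//B3LYP-D3(BJ)/def2-SVP in the gas phase on path 1, 13.0 kcal/mol, is lower than that on path 2, 15.3 kcal/mol. For the size of the gap, the blind forecast of 3.0 kcal/mol for the gap by which path 1 would lie below the other, both barriers taken in electronic energy above the reactant at its lowest located minimum at ωB97M-V/def2-TZVP//B3LYP-D3(BJ)/def2-SVP in the gas phase, came out 0.7 kcal/mol too large, which counts as a hit. Side by side, path 1 is favoured over path 2, of the paths computed, and the barrier in electronic energy above the reactant at its lowest located minimum at ωB97M-V/def2-TZVP//B3LYP-D3(BJ)/def2-SVP in the gas phase of path 1 lies 2.3 kcal/mol below that of path 2.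

What do the two transition states look like? Charges are IAO charges and bond orders are Wiberg bond orders in the IAO basis, at B3LYP-D3(BJ)/def2-SVP. With silicon between C8 and C5, Si9-C8 stands at 52% of its change in bond order at the transition state of path 1, and Si9-C5 stands at 56% of its change in bond order. At the transition state of path 1, Si9-C5 and Si9-C8 are about equally far along. With silicon between C4 and C5, Si9-C4 stands at 43% of its change in bond order at the transition state of path 2, and Si9-C5 stands at 48% of its change in bond order. At the transition state of path 2, Si9-C5 and Si9-C4 are about equally far along. The transition state is central in both paths. The bond that both paths break can be compared directly: the share of its change in bond order that Si9-C5 has made at the transition state of path 1, 56%, is larger than that at the transition state of path 2, 48%.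

Now the charges, beginning with the atom that moves. On silicon itself, the charge on Si9 at the transition state of path 2, 1.13 e, and that at the transition state of path 1, 1.14 e, are about the same. The two carbons that share silicon show a charge of -0.23 e on C5 at the transition state of path 1 and a charge of -0.24 e on C8. Their counterparts on the other route show a charge of -0.25 e on C5 at the transition state of path 2 and a charge of -0.13 e on C4.

Now the products. The reaction energy in electronic energy between the separate, relaxed molecules of the two sides at ωB97M-V/def2-TZVP//B3LYP-D3(BJ)/def2-SVP in the gas phase on path 2, 1.4 kcal/mol, and that on path 1, 1.1 kcal/mol, are about the same. A second pair of barriers completes the comparison: the barrier in electronic energy above the reactant at its lowest located minimum at B3LYP-D3(BJ)/def2-SVP in the gas phase on path 1, 15.0 kcal/mol, is lower than that on path 2, 16.4 kcal/mol.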